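`C=C[C:4]#[N+:6][O-:9].O=C1CC[CH:8]=[C:7]1Br`

Two bonds have to be made in this cycloaddition, C4-C7 and O9-C8, and none is broken outright. The partners are the vinyl-substituted nitrile oxide `C=C[C:4]#[N+:6][O-:9]` and the brominated cyclopentenone `O=C1CC[CH:8]=[C:7]1Br`; the product is the bicyclic adduct `C=C[C:4]1=[N:6][O:9][C@H:8]2CCC(=O)[C@@:7]12Br`. In the drawn structures C4 carries the vinyl group and is triply bonded to N6, which bears the formal positive charge, while O9 bears the negative one. On the other side, C7 carries the bromine and stands next to the carbonyl carbon, and C8 carries one hydrogen. In the drawn product the C4-N6 triple bond has become a double bond, and C7-C8 drops to a single bond. The reacting atoms C4, N6, O9, C8 and C7 close a ring of five atoms, fused to the carbocycle through C7 and C8.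

The structures leave several things open. Where along the path does the transition state lie? How far have the two new bonds come at that point, and does one of them stand further along than the other? How high is the barrier?

Two conventions are needed for what comes next: by bond order is meant the Wiberg bond order in the IAO basis, by charge the IAO charge, and energies are given in electronic energy at B3LYP-D3(BJ)/def2-SVP in the gas phase, unless something else is named, and a barrier is counted from the complex of the two partners.

As to the overall form of the profile, the path has a single stage. The point to inspect is then the top of the profile, where the two contacts between the partners can be read side by side: at 40% of the stretch of the path in which the bonds change the electronic energy at B3LYP-D3(BJ)/def2-SVP in the gas phase is 17.8 kcal/mol above the complex of the two partners, with C4-C7 at 2.20 Å (bond order 0.29), O9-C8 at 2.15 Å (0.29). In terms of location, the transition state lies at 40% of the stretch of the path in which the bonds change, and judged by how far the bond changes have come, the transition state is early. On the question of the two contacts, O9-C8 and C4-C7 are about equally far along at the transition state.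

Beyond the top, each new bond has a midpoint of its own that can be located. For the carbon-carbon bond, C4-C7 reaches half of its change at 54% of the stretch of the path in which the bonds change; for the carbon-oxygen bond, O9-C8 reaches half of its change at 55% of that stretch.

What remains to be looked at is the product side of the path, where both distances and both bond orders can again be read next to the energy: at 76% of the stretch of the path in which the bonds change the electronic energy at B3LYP-D3(BJ)/def2-SVP in the gas phase is 0.6 kcal/mol below the complex of the two partners, with C4-C7 at 1.78 Å (bond order 0.77), O9-C8 at 1.83 Å (0.67).

The height of the profile is the last question. For the path itself the calculation yields a barrier of 17.8 kcal/mol in electronic energy above the complex of the two partners at B3LYP-D3(BJ)/def2-SVP in the gas phase. A single-point evaluation on the same geometries returns a barrier of 20.1 kcal/mol in electronic energy above the complex of the two partners at ωB97M-V/def2-TZVP//B3LYP-D3(BJ)/def2-SVP in the gas phase.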